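`CC(C)O[C@H:4](C)[C:8](=O)[N:3]=[N+:7]=[N-:1]`

Start with the carbon at the heart of this molecule, C4. It carries one hydrogen, a methyl group, an isopropoxy group attached through its ether oxygen, and the carbonyl carbon C8. C8 in turn carries the carbonyl oxygen and an azide chain of three nitrogens in a row: N3 sits on the carbonyl carbon, N7 is the central atom with a formal plus charge, and N1 is the end atom with a formal minus charge. The whole starting material is `CC(C)O[C@H:4](C)[C:8](=O)[N:3]=[N+:7]=[N-:1]`, an open-chain molecule with one stereocentre, at C4.

Across the arrow, one molecule gives two in a single step: `CC(C)O[C@H:4](C)[C:8](=O)[N:3]=[N+:7]=[N-:1]>>CC(C)O[C@H:4](C)[N:3]=[C:8]=O.[N:7]#[N:1]`. In that step, C4 moves from carbon to nitrogen: C4-C8 breaks and C4-N3 forms. N3-N7 breaks as well, and the atoms N7 and N1 leave as nitrogen gas, `[N:7]#[N:1]`, with N7-N1 rising to a triple bond. C8-N3 rises to a double bond.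

The organic product is the isocyanate `CC(C)O[C@H:4](C)[N:3]=[C:8]=O`. Its new chain runs from C4 through N3 and C8 to the oxygen, with C8 doubly bonded to both of its neighbours. The carbonyl oxygen stays on C8 throughout, and N3 stays on C8 too, now with C4 as its second partner. The hydrogen, the methyl group and the isopropoxy group all stay on C4, and their bonds to it are untouched. C4 therefore remains a stereocentre in the product, with nitrogen in the place of the carbonyl carbon.

A card of this reaction's class is counted over 34 reactions that we have computed ourselves, each with a path that joins its two ends; each is, as drawn, a Curtius rearrangement; all of them start from an acyl azide in which a secondary carbon shifts (Curtius). Energies are electronic energies at ωB97M-V/def2-TZVP//B3LYP-D3(BJ)/def2-SVP in the gas phase; a barrier counts from the minimum at the reactant end of the path. On the card the middle eight tenths of the barriers run from 25.7 kcal/mol to 29.6 kcal/mol, around a median of 26.5 kcal/mol. As an estimate for a member left out, the median of the others has a mean absolute error of 1.1 kcal/mol; for 79% of the members it lies within two kcal/mol. This reaction's own estimate, made without it, is 26.5 kcal/mol. Computed for this reaction itself, the barrier is 27.3 kcal/mol. Against the card's middle eight tenths this barrier lies inside the span. The estimate missed by 0.8 kcal/mol, too low; that is about as large as the card's mean error of 1.1 kcal/mol. At the saddle point, C4-N3: between 2.19 Å and 2.26 Å in eight of ten of the card's reactions, 2.20 Å by the card's estimate, 2.26 Å in the calculation; C4-C8: between 1.60 Å and 1.64 Å in eight of ten of the card's reactions, 1.60 Å by the card's estimate, 1.64 Å in the calculation; N3-N7: between 1.75 Å and 1.81 Å in eight of ten of the card's reactions, 1.79 Å by the card's estimate, 1.73 Å in the calculation. The saddle point is early, judged by how far the bond changes have come.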